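Student: What has to change for `N#CC[N:8]=[N+:6]=[N-:3].CCOC(=O)[C:7]#[CH:2]>>CCOC(=O)[c:7]1[n:3][n:6][n:8](CC#N)[cH:2]1` to go, and how high is the barrier?

Tutor: Start with the bonds. Two new bonds have to be made, N8-C2 and N3-C7. Neither exists in the reactants: N8 and N3 are the two end atoms of the azide, and C2 and C7 are the two carbons of the alkyne. No bond has to break outright, and every atom stays joined to the neighbours it started with. Three bonds change in order: C2-C7, drawn as a triple bond, and N8-N6 and N6-N3, the two double bonds of the azide as drawn.

Now look at what each atom carries. In the azide, N8 bears the cyanomethyl group, a methylene joined to a cyano group. N6 stands in the middle with a formal positive charge, and N3 stands at the bare end with a formal negative charge. In the alkyne, C2 is the terminal carbon with its hydrogen, and C7 bears the ethyl ester group through the carbonyl carbon.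

The labels tell us which end meets which carbon. N8, with its substituent, is joined to C2, the carbon with the hydrogen. N3, the bare end, is joined to C7, the carbon with the ester group. The product is a triazole, a five-membered ring of three nitrogens and two carbons, running C7, N3, N6, N8, C2 and back to C7. The formal charges of the azide are gone in the product as drawn. The cyano group and the ester group stand outside the ring, and none of their bonds changes.

N8-C2 and N3-C7 form in the same step. At the saddle point the reacting atoms form a ring of five atoms. How high does that saddle point lie?

Energies are electronic, at B3LYP-D3(BJ)/def2-SVP; the barrier is counted from the complex of the two partners; each number in a solvent rests on single points at the gas-phase geometries and is set against the gas phase; 0.5 kcal/mol or less counts as about the same. For this saddle point the calculation finds a barrier of 17.5 kcal/mol in the gas phase. The conductor-like model lowers the barrier by 1.7 kcal/mol in acetonitrile and lowers it by 0.8 kcal/mol in toluene. SMD lowers the barrier by 2.1 kcal/mol in acetonitrile and lowers it by 1.3 kcal/mol in toluene. For each solvent the two continuum models, the conductor-like one and SMD, give barriers within 0.5 kcal/mol of each other. The charges are IAO charges. The labelled atoms are N8, N6 and N3 of the azide and C2 and C7 of the alkyne, where N8-C2 and N3-C7 form and N8-N6, N6-N3 and C2-C7 change in order. The labelled atoms bear 0.23 e less charge, whatever its sign, at the transition state than at the reactant end of the path. Take 100 steps computed alike whose labelled atoms bear over 0.10 e less charge, signs aside, at the transition state: acetonitrile in the conductor-like model lowers the barrier in 31 of them, leaves it about the same in 38 and raises it in 31; this step is among the 31 with the lower barrier; in SMD acetonitrile lowers this step's barrier.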